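Start with what the forecaster could see, and what it could not. It saw two drawn reactants, `[H][H]` and `C=C(C)[C:5](=[O:1])O`, the drawn product `C=C(C)[CH:5](O)[OH:1]`, and the list of bonds that change. It saw no energy, no length and no charge. To fix the names, partner A is `[H][H]`, which bears Ha and Hb, and partner B is `C=C(C)[C:5](=[O:1])O`, which bears O1 and C5.

What can you read off the drawing yourself? C5 is the carbon of the acid group. It carries a hydroxyl group, the doubly bonded O1, and the carbon of the neighbouring alkene, which also bears a methyl group. In the product C5 has four single bonds. C5-Hb forms, O1-Ha forms, Ha-Hb breaks, and C5-O1 drops to a single bond. The four reacting atoms close a ring of four at the transition state.

How did the forecaster get from there to its guesses? The forecaster pictured Hb going to C5 like a hydride and Ha going to O1 like a proton, in one four-centre event. It reasoned that such a ring would force partner A to stretch strongly while the two new bonds would be only partly made. It thought that orbital overlap would be poor in that arrangement. The forecaster argued that the hydroxyl group and the neighbouring alkene would feed electron density to C5, so that hydride delivery should be harder than for a simple carbonyl compound. On the barrier, it expected the range it thought usual for uncatalysed additions of this kind, pushed up somewhat by those two groups. The forecaster assumed that the step would cost energy or come out about even, and it concluded that the transition state should be late. In its view Ha-Hb should be stretched well beyond its resting length, and C5-Hb should be still elongated but clearly forming.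

Now to the calculation, and geometry comes ahead of energy. Where does partner A begin? The optimised structure has Ha-Hb at 0.76 Å at the reactant end of the path. At the saddle point you find Ha-Hb at 1.10 Å at the transition state. For this distance, the forecast of 1.25 Å for Ha-Hb is 0.15 Å longer than the calculated value and counts as a hit.

And the new bond to carbon? The same structure shows C5-Hb at 1.69 Å, against C5-Hb at 1.11 Å at the product end of the path. The blind forecast of 1.50 Å for C5-Hb at the transition state is 0.19 Å shorter than the calculated value.

How high is the climb? A convention is needed here: the level is ωB97M-V/def2-TZVP//B3LYP-D3(BJ)/def2-SVP in the gas phase and the energies are given in electronic energy, unless something else is named; a barrier is counted from the complex of the two partners. With that fixed, the computed result is a barrier in electronic energy above the complex of the two partners at ωB97M-V/def2-TZVP//B3LYP-D3(BJ)/def2-SVP in the gas phase that comes to 71.0 kcal/mol. Set beside this number, the blind forecast of 72.0 kcal/mol for the barrier in electronic energy above the complex of the two partners at ωB97M-V/def2-TZVP//B3LYP-D3(BJ)/def2-SVP in the gas phase lies 1.0 kcal/mol over the calculated value and counts as a hit.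

What remains is how far the bonds have come at the top. One more convention: the charges are IAO charges and the bond orders are of Wiberg's kind, in the IAO basis, at B3LYP-D3(BJ)/def2-SVP. Take the bonds one at a time: Ha-Hb has made 69% of its change in bond order at the transition state, while O1-Ha has made 40% of its change in bond order and C5-Hb has made 31% of its change in bond order. On average the three forming and breaking bonds stand at 47% of their change in bond order. As to where the saddle point lies along the path, the blind forecast that the transition state would be late does not hold: the saddle point is central.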